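`CO[B:6](OC)[CH2:3][C:5](C1OCCO1)=[O:4]`

The boron B6 carries two methoxy groups and sits on the methylene carbon C3. C3 is joined to the carbonyl carbon C5, which also holds O4 and a dioxolane ring. B6 and O4 start out three bonds apart, through C3 and C5. The step as drawn is `CO[B:6](OC)[CH2:3][C:5](C1OCCO1)=[O:4]>>CO[B:6](OC)[O:4][C:5](C1OCCO1)=[CH2:3]`. As drawn, from left to right, this step is a 1,3-shift of boron from carbon to oxygen in an alpha-boryl ketone. B6-O4 forms and B6-C3 breaks. In the drawing C3-C5 rises to a double bond and C5-O4 drops to a single bond. On the right-hand side B6 still carries both methoxy groups, now with O4 in place of C3, and C5 keeps the dioxolane ring.

From the structures the forecaster reasoned that a boron-oxygen bond would be much stronger than a boron-carbon bond, so the step should run strongly downhill. The transition state should then come early. The forecaster argued that the two methoxy groups would weaken the pull of boron on O4 and push the barrier up, while the intramolecular reach of boron to oxygen would hold it down. Boron should still be electrophilic enough to start bonding to O4 first, with the break of B6-C3 coming behind it. The forecaster expected a single passage over one transition state with no intermediate.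

For the numbers that come, energies are given in electronic energy at B3LYP-D3(BJ)/def2-SVP in the gas phase, unless something else is named, and a barrier is counted from the minimum at the reactant end of the path. The charges are IAO charges and the bond orders are of Wiberg's kind, in the IAO basis.

The two bonds to watch are the ones at boron, B6-O4 and B6-C3. 1% into the stretch of the path in which the bonds change, the electronic energy at B3LYP-D3(BJ)/def2-SVP in the gas phase stands at 8.8 kcal/mol above the minimum at the reactant end of the path; B6-O4 is 2.32 Å long (bond order 0.08), B6-C3 is 1.61 Å long (0.89).

Where does the transition state lie? The transition state lies at 50% of the stretch of the path in which the bonds change. On its placement, the blind forecast that the transition state would be early does not hold: judged by how far the bond changes have come at the transition state, 52% on average (under 40% early, over 60% late), the transition state is central; the per cent of the stretch says where it lies on the way, which is another measure.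

Do the two bonds at boron change together or one after the other? B6-O4 reaches half of its change at 44% of the stretch of the path in which the bonds change, and B6-C3 reaches half of its change at 53% of that stretch. The blind forecast that B6-O4 would change before B6-C3 along the path has the numbers leaning in its favour: they put B6-O4 ahead, though not by enough on every measure for a firm call.

How high is the pass? The calculation gives a 27.8 kcal/mol barrier in electronic energy above the minimum at the reactant end of the path at ωB97M-V/def2-TZVP//B3LYP-D3(BJ)/def2-SVP in the gas phase, and beside it a 29.3 kcal/mol barrier in electronic energy above the minimum at the reactant end of the path at B3LYP-D3(BJ)/def2-SVP in the gas phase. The blind forecast of 16.0 kcal/mol for the barrier in electronic energy above the minimum at the reactant end of the path at B3LYP-D3(BJ)/def2-SVP in the gas phase lies 13.3 kcal/mol under the calculated value. For the shape of the whole path, the blind forecast that the path would run in one stage holds: the path runs in one stage.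

Past the transition state, the atoms to look at are again B6, O4 and C3. 97% into the stretch of the path in which the bonds change, the electronic energy at B3LYP-D3(BJ)/def2-SVP in the gas phase stands at 4.0 kcal/mol above the minimum at the reactant end of the path; B6-O4 is 1.41 Å long (bond order 0.92), B6-C3 is 2.52 Å long (0.03). At 97% of that stretch the path is not yet at its end: the energy there lies 13.2 kcal/mol above the minimum at the product end of the path. The step comes with a reaction energy of -9.2 kcal/mol in electronic energy between the minima at the two ends of the path at B3LYP-D3(BJ)/def2-SVP in the gas phase.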